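Read from the labels of `C[C:2](=[CH2:1])[C:8](C1CCCC1)=[N+:5]=[N-:9]>>C[C:2]1=[C:8](C2CCCC2)[N:5]=[N:9][CH2:1]1`, the one bond to be made is C1-N9, and the drawing shows no bond broken. The step drawn here, read from left to right, is a 1,5-electrocyclisation of a vinyldiazo compound to a 3H-pyrazole. The reactant carries its diazo unit on C8, with N5 bearing the formal positive charge and the terminal N9 bearing the formal negative charge. C8 also holds a cyclopentyl group and is joined to C2 of an alkene. C2 bears a methyl group and is double-bonded to the methylene end, C1. The new C1-N9 bond joins that methylene end to the terminal nitrogen. In the same step, C1-C2 drops to a single bond, C2-C8 rises to a double bond and C8-N5 drops to a single bond. The product is a five-membered ring with no formal charges. Its C1 is a methylene group bonded to N9, and the methyl and cyclopentyl groups stand on the ring double bond C2-C8. On geometries from B3LYP-D3(BJ)/def2-SVP throughout: electronic energies in the gas phase, with barriers from the reactant at its lowest located minimum. From B3LYP/def2-SVP to B3LYP-D3(BJ)/def2-SVP this step's barrier goes from 23.9 kcal/mol to 25.2 kcal/mol: by +1.3 kcal/mol. Computed alike, 99 steps of its class show a median move of -0.3 kcal/mol; eight of ten are found in the span from -0.7 kcal/mol to 0.0 kcal/mol: this step lies over the upper end of that span. A small median move, -0.3 kcal/mol: the allowance is what to mind; take the barrier at B3LYP/def2-SVP of a next step computed alike and add the median of its class; the barrier at B3LYP-D3(BJ)/def2-SVP should lie within 0.4 kcal/mol of that: eight of ten or more of the steps counted came within the allowance. With no median added, this step's two barriers, 23.9 kcal/mol and 25.2 kcal/mol, are 1.3 kcal/mol apart; adding the median gives 23.6 kcal/mol and leaves 1.6 kcal/mol: outside the allowance; on this step the median added makes the miss larger, not smaller. This step belongs to the 99 steps counted.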